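`[Cl:2][C:6][Cl:9].O=C(C[C:4]#[CH:5])C(F)(F)F>>O=C(C[C:4]1=[CH:5][C:6]1([Cl:2])[Cl:9])C(F)(F)F`

`[Cl:2][C:6][Cl:9].FC(F)(F)OC[C:4]#[CH:5]>>FC(F)(F)OC[C:4]1=[CH:5][C:6]1([Cl:2])[Cl:9]`

As drawn, from left to right, either reaction is an addition of a singlet carbene to an alkyne (a cyclopropene forms).

The two structures differ in one group: the trifluoroacetyl member carries a trifluoroacetyl group at the place where the trifluoromethoxy member carries a trifluoromethoxy group. In the trifluoroacetyl member the alkyne partner is a ketone: its carbonyl carbon bears a trifluoromethyl group on one side and a methylene carbon on the other. In the trifluoromethoxy member the methylene carbon is bonded to an ether oxygen, and that oxygen bears the trifluoromethyl group. Each alkyne is terminal: C5 bears a hydrogen atom, and C4 bears the methylene carbon. The other reactant in each reaction is dichlorocarbene, in which C6 carries Cl2 and Cl9. In both reactions two bonds form, C6-C5 and C6-C4, and none breaks as drawn. The C5-C4 triple bond becomes a double bond. The changed group is bonded to the methylene carbon, so it stands on no reacting atom but on a neighbour of one: the methylene carbon lies between it and C4. Each product is a three-membered ring of C4, C5 and C6, a cyclopropene with Cl2 and Cl9 on C6, a hydrogen atom on C5 and the methylene carbon on C4, which carries the changed group.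

Every barrier below is an electronic energy in the gas phase; for either member a barrier is the height above the separated molecules; each structure is the one optimised at B3LYP-D3(BJ)/def2-SVP, whatever the level of its energy; which barrier is the lower is said only for gaps over 1.0 kcal/mol. At M06-2X/def2-TZVP, the trifluoroacetyl member has a barrier of 3.2 kcal/mol and the trifluoromethoxy member one of 4.3 kcal/mol: the two lie 1.1 kcal/mol apart, and the trifluoroacetyl member has the lower barrier. The barriers at ωB97M-V/def2-TZVP are 4.3 kcal/mol for the trifluoroacetyl member and 5.3 kcal/mol for the trifluoromethoxy member, a gap of 1.0 kcal/mol: too close to call. Going from M06-2X/def2-TZVP to ωB97M-V/def2-TZVP, the barrier of the trifluoroacetyl member moves by +1.1 kcal/mol, that of the trifluoromethoxy member by +1.0 kcal/mol; the gap between the two, counted as the trifluoromethoxy member's barrier less the trifluoroacetyl member's, changes from +1.1 kcal/mol to +1.0 kcal/mol, by 0.1 kcal/mol. With 135 pairs of 88 reactions of this class counted, the median size of a barrier's move is 1.8 kcal/mol, that of a gap's move 0.1 kcal/mol; 0.2 kcal/mol or less is the move of eight gaps in ten; taken over the 33 pairs whose gap is called at M06-2X/def2-TZVP: the same order at ωB97M-V/def2-TZVP in 27, the other order in none, too close to call in 6; this pair is among those counted. With a further pair of the class in view, the gap at ωB97M-V/def2-TZVP is usually found within 0.2 kcal/mol of the gap at M06-2X/def2-TZVP; a single barrier is another matter: its median move, 1.8 kcal/mol, is at least twice the gap's, 0.1 kcal/mol; how true either level is lies outside these numbers. This pair's own move of the gap, 0.1 kcal/mol, lies within the 0.2 kcal/mol that covers eight cases of ten; the order of the two is called at M06-2X/def2-TZVP and too close to call at ωB97M-V/def2-TZVP.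

How often such an estimate holds was counted on some computed cases of the class; for further cases it may hold less often.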